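I start with what sits on the reacting atoms. One molecule is the nitrile oxide `CC(C)[C:7]#[N+:5][O-:3]`. Its carbon C7 carries an isopropyl group. N5 stands next to it, and O3 is the bare end, with nothing attached. The other molecule is the alkene `[CH2:1]=[C:6](C)Cl`. C6 carries a methyl group and a chlorine. C1 is a plain methylene end. The two alkene carbons differ, and that gives me a fork.

Each end of the nitrile oxide can go to either alkene carbon. I write both ways down. On one path the substituted carbon ends up at oxygen: `CC(C)[C:7]#[N+:5][O-:3].C[C:6](Cl)=[CH2:1]>>CC(C)[C:7]1=[N:5][O:3][C@:6](C)(Cl)[CH2:1]1`. There C7-C1 forms and O3-C6 forms. On the other path the substituted carbon ends up at carbon: `CC(C)[C:7]#[N+:5][O-:3].C[C:6](Cl)=[CH2:1]>>CC(C)[C:7]1=[N:5][O:3][CH2:1][C@:6]1(C)Cl`. There C7-C6 forms and O3-C1 forms. Both ways, C1-C6 drops to a single bond and C7-N5 drops from a triple to a double bond. Both ways, a five-membered ring closes, holding C7, N5, O3 and the two alkene carbons. The atoms are the same. Only the pairing differs.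

What would one expect from the structures alone? The forecaster reasoned that on the path joining C7 to C6 the isopropyl group would push into the methyl group and the chlorine. The forecaster thought that joining O3 to C6 would avoid that. The forecaster reasoned that C1 would have the larger frontier orbital lobe, and that C7 would want to pair with that site. The forecaster argued that O3 would be well suited to sit on C6. The forecaster judged that both arguments pointed the same way. The forecaster expected that the substituted carbon at oxygen path would have the lower barrier. The forecaster guessed a size for the gap that would separate the two barriers.

Energies are given in electronic energy at ωB97M-V/def2-TZVP//B3LYP-D3(BJ)/def2-SVP in the gas phase, unless something else is named, and a barrier is counted from the separated molecules. On their order: the blind forecast that the substituted carbon at oxygen path would have the lower barrier holds: the barrier in electronic energy above the separated molecules at ωB97M-V/def2-TZVP//B3LYP-D3(BJ)/def2-SVP in the gas phase on the substituted carbon at carbon path, 17.0 kcal/mol, is higher than that on the substituted carbon at oxygen path, 14.6 kcal/mol. The blind forecast of 3.0 kcal/mol for the gap by which the substituted carbon at oxygen path would lie below the other, both barriers taken in electronic energy above the separated molecules at ωB97M-V/def2-TZVP//B3LYP-D3(BJ)/def2-SVP in the gas phase, came out 0.6 kcal/mol too large, which counts as a hit.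

In the calculation, the substituted carbon at oxygen path is favoured over the substituted carbon at carbon path, of the paths computed. Measured between the two saddle points, the barrier in electronic energy above the separated molecules at ωB97M-V/def2-TZVP//B3LYP-D3(BJ)/def2-SVP in the gas phase of the substituted carbon at oxygen path lies 2.4 kcal/mol below that of the substituted carbon at carbon path.

Next I go to the transition states and ask how far each has come. For that, the bond orders are of Wiberg's kind, in the IAO basis and the charges are IAO charges, at B3LYP-D3(BJ)/def2-SVP. On one side, the two forming bonds have made 25% of their change in bond order on average at the transition state of the substituted carbon at oxygen path. On the other, the two forming bonds have made 30% of their change in bond order on average at the transition state of the substituted carbon at carbon path. I fix the position now: the transition state is early in both paths. Then I ask how evenly the two forming bonds share the work. The synchronicity at the transition state of the substituted carbon at carbon path, 0.94, is larger than that at the transition state of the substituted carbon at oxygen path, 0.75.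

Now the charges, atom by atom. At the oxygen end, the charge on O3 at the transition state of the substituted carbon at oxygen path, -0.34 e, is more negative than that at the transition state of the substituted carbon at carbon path, -0.31 e. At the nitrile oxide carbon, the charge on C7 at the transition state of the substituted carbon at carbon path, 0.04 e, and that at the transition state of the substituted carbon at oxygen path, 0.03 e, are about the same. That leaves the alkene carbons. For these I note C1 with a charge of -0.33 e at the transition state of the substituted carbon at oxygen path and C6 with a charge of 0.05 e. Beside them stand C1 with a charge of -0.25 e at the transition state of the substituted carbon at carbon path and C6 with a charge of -0.01 e.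

I turn to the products, the two rings `CC(C)C1=NO[C@](C)(Cl)C1` and `CC(C)C1=NOC[C@]1(C)Cl`. The reaction energy in electronic energy between the separate, relaxed molecules of the two sides at ωB97M-V/def2-TZVP//B3LYP-D3(BJ)/def2-SVP in the gas phase on the substituted carbon at carbon path, -46.2 kcal/mol, is higher than that on the substituted carbon at oxygen path, -53.0 kcal/mol.

One check remains on the barriers themselves: the barrier in electronic energy above the separated molecules at B3LYP-D3(BJ)/def2-SVP in the gas phase on the substituted carbon at carbon path, 11.8 kcal/mol, is higher than that on the substituted carbon at oxygen path, 9.8 kcal/mol.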